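In `C[C:9]([O:8][C@H:5](c1ccc(F)cc1)[CH:3]=[CH2:1])=[NH:4]>>C[C:9](=[O:8])[NH:4][CH2:1]/[CH:3]=[CH:5]\c1ccc(F)cc1`, C5 of the reactant carries a para-fluorophenyl ring, one hydrogen and the oxygen O8, and C9 carries a methyl group. The step drawn here, read from left to right, is a [3,3]-sigmatropic rearrangement of an allylic imidate to an amide (the Overman type). In the reactant, O8 links C5 to C9, and C9 is double-bonded to N4, which bears one hydrogen. C5 also bears C3, which is double-bonded to the terminal methylene carbon C1. C5 is a stereocentre in the reactant and an alkene carbon bearing one hydrogen in the product. The new bond N4-C1 forms between the nitrogen and the terminal carbon, and O8-C5 breaks. C9-O8 rises to a double bond, and N4-C9 drops to a single bond. C5-C3 rises to a double bond, and C3-C1 drops to a single bond. The product is an acetamide whose nitrogen bears one hydrogen and a chain of C1, C3 and C5 that ends in the para-fluorophenyl ring. Its alkene is drawn cis, with C1 and the ring on the same side. The zero of every barrier is the reactant at its lowest located minimum; all barriers rest on electronic energies from B3LYP-D3(BJ)/def2-SVP; nothing was optimised in a solvent model: the gas-phase geometries are kept, and the energy in such a model is computed on them as they are. This step's barrier stands at 32.4 kcal/mol in the gas phase and at 32.7 kcal/mol in a conductor-like polarizable continuum model of acetonitrile: the change of medium shifts the barrier by +0.3 kcal/mol. Looking at all 395 counted steps of this class, the shifts centre on a median of -1.9 kcal/mol, with eight of ten inside -3.3 kcal/mol to -0.4 kcal/mol; this step is one of the counted; it lies above that span. As for a further step of this class, the barrier in the conductor-like model of acetonitrile is estimated as the one in the gas phase less 1.9 kcal/mol; that estimate has a margin of 1.5 kcal/mol, the farthest that the span runs from its median; the margin speaks of the shift alone and leaves open whether the continuum model is right; at 1.5 kcal/mol the margin is over half of the median's 1.9 kcal/mol: the rule says which way the barrier shifts rather than how far. Worked through for this step, 32.4 kcal/mol less 1.9 kcal/mol equals 30.5 kcal/mol; in the conductor-like model of acetonitrile the calculation finds 32.7 kcal/mol, so that 2.2 kcal/mol lies between the two, outside the margin; the barrier in the gas phase, left as it is, lies 0.3 kcal/mol from the value computed in the conductor-like model of acetonitrile: nearer than the rule's estimate.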